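Exam question: follow the step `CC1(C)CC(=O)[N-:1]/[N+:9]1=[CH:6]\C.C[CH:4]=[O:8]>>CC1(C)CC(=O)[N:1]2[N:9]1[C@H:6](C)[C@H:4](C)[O:8]2` from its reactant end to its product end, and state how high its barrier is, where its transition state lies and how its two new bonds share the path.

The structures come first. The dipole has a five-membered ring made up of two nitrogens, a carbonyl carbon, a methylene carbon and a carbon bearing two methyl groups. C6 stands outside this ring, carries a methyl group and one hydrogen, and is doubly bonded to N9, which bears a formal positive charge. N9 is also bonded to the carbon with the two methyl groups. N1, the ring neighbour of N9, bears a formal negative charge and is bonded to the carbonyl carbon of the ring, so the two charges sit on adjacent atoms. In the other molecule, `C[CH:4]=[O:8]`, C4 carries a methyl group and one hydrogen and is doubly bonded to O8.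

Two bonds form, C6-C4 and N1-O8. N1, N9, C6, C4 and O8 then make up a new ring, which shares both nitrogens with the old one. C6-N9 drops to a single bond, and C4-O8 drops to a single bond. In the product as drawn, C6 and C4 are both stereocentres.

The step drawn here, read from left to right, is a 1,3-dipolar cycloaddition of an azomethine imine to a carbonyl group. This way round is one of two ways in which these two partners could add; calculation alone does not settle which way such partners take in an experiment.

The transition state on this path is exo: the methyl group on C4 points away from the dipole's middle atom, N9. Three matters stay open: the height of the barrier, the place of the transition state, and the order in which the two new bonds change.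

Unless the sentence names something else, read every energy as electronic energy at B3LYP-D3(BJ)/def2-SVP in the gas phase and every barrier as measured from the complex of the two partners. Bond orders are Wiberg bond orders in the IAO basis and charges are IAO charges.

The atoms to watch are C6 with C4 and N1 with O8. Once 3% of the stretch of the path in which the bonds change lies behind, the electronic energy at B3LYP-D3(BJ)/def2-SVP in the gas phase has come to 16.5 kcal/mol above the complex of the two partners; C6-C4 measures 2.59 Å (bond order 0.07), N1-O8 measures 2.50 Å (0.04).

How high is the barrier? The calculation gives a barrier of 35.8 kcal/mol at B3LYP-D3(BJ)/def2-SVP in the gas phase, in electronic energy, above the complex of the two partners. Beside it stands a barrier of 37.3 kcal/mol at ωB97M-V/def2-TZVP//B3LYP-D3(BJ)/def2-SVP in the gas phase, in electronic energy, above the complex of the two partners.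

Where does the transition state lie? 47% of the stretch of the path in which the bonds change lies before the transition state. Early or late is judged here by the bond orders: on average the two forming bonds have come 54% of their way at the transition state (early under 40%, late over 60%), which makes it central; the place on the way, in per cent of the stretch, is a second measure.

Do the two new bonds change together or one after the other? Along the path N1-O8 lags behind C6-C4. C6-C4 is half changed at 37% of the stretch of the path in which the bonds change, and N1-O8 is half changed at 56% of that stretch.

Which of the two has come further at the transition state? At the transition state, C6-C4 is further along than N1-O8. The path has a single stage.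

Turn back to N1-O8 and C6-C4. Once 76% of the stretch of the path in which the bonds change lies behind, the electronic energy at B3LYP-D3(BJ)/def2-SVP in the gas phase has come to 32.5 kcal/mol above the complex of the two partners; C6-C4 measures 1.59 Å (bond order 0.92), N1-O8 measures 1.62 Å (0.76).

At 76% of that stretch the path is not yet at its end: the energy there lies 2.7 kcal/mol above the minimum at the product end of the path. The calculation finds a 29.8 kcal/mol reaction energy at B3LYP-D3(BJ)/def2-SVP in the gas phase, in electronic energy, between the minima at the two ends of the path.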